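`Clc1ccc([C:8]#[N+:2][CH-:5][C:3]2=[C:4]([CH3:1])CCC2)cc1>>Clc1ccc(/[CH:8]=[N:2]/[CH:5]=[C:3]2/CCC[C:4]2=[CH2:1])cc1`

`Clc1ccccc1[C:8]#[N+:2][CH-:5][C:3]1=[C:4]([CH3:1])CCC1>>Clc1ccccc1/[CH:8]=[N:2]/[CH:5]=[C:3]1/CCC[C:4]1=[CH2:1]`

Taken from left to right as drawn, each of the two reactions is a [1,6] shift of hydrogen from a methyl group, cis to the dipole on the far carbon of the vinyl group, to the nitrile carbon of a C-vinyl nitrile ylide, giving a 2-azatriene.

Both reactions are built on the same five-membered carbon ring and carry the same atom labels. The 4-chlorophenyl member is the reaction drawn first, the 2-chlorophenyl member the one drawn second. On the left-hand side of each stands the nitrile ylide. C3 and C4 are ring atoms joined by a double bond, C4 carries the methyl carbon C1 with its hydrogen H1, and C3 carries C5, a carbon with one hydrogen and a formal negative charge. C5 is bonded to N2, which has a formal positive charge and a triple bond to C8. On the right-hand side stands the azatriene, with no formal charges.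

In both members the right-hand side has one new bond, H1-C8, and H1-C1 is gone. C1-C4 rises to a double bond, with C1 as a methylene end on the ring. C3-C5 rises to a double bond, and C4-C3 drops to a single bond. The triple bond between the nitrile carbon and the nitrogen is drawn as a double bond on the right.

The one group that changes is the chlorophenyl ring on C8. C8 is an atom whose bonds change, and the group sits directly on it on both sides of each reaction. In the 4-chlorophenyl group the chlorine stands on the ring carbon opposite the one bonded to C8; in the 2-chlorophenyl group it stands on the ring carbon next to that one.

Only the level changes; the reaction energies stay electronic and in the gas phase; lower means further towards the negative; at 1.0 kcal/mol or less apart, two reaction energies are too close to call; the four numbers rest on the structures optimised at B3LYP-D3(BJ)/def2-SVP; one definition serves both members: right-hand side less left-hand side, taken between the reactant and the product, each at its lowest located minimum.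

Taken at M06-2X/def2-TZVP, the reaction energy is -23.8 kcal/mol in the 4-chlorophenyl member's case and -24.2 kcal/mol in the 2-chlorophenyl member's: too close to call, the difference being 0.4 kcal/mol.

At ωB97M-V/def2-TZVP, -24.8 kcal/mol is computed as the reaction energy of the 4-chlorophenyl member, -26.0 kcal/mol as that of the 2-chlorophenyl member; the difference comes to 1.2 kcal/mol, and the lower value belongs to the 2-chlorophenyl member.

Subtracting the 4-chlorophenyl member's reaction energy from the 2-chlorophenyl member's gives the energy of a formal exchange: the 2-chlorophenyl member's reaction forwards, the 4-chlorophenyl member's backwards.

As the level changes, the 4-chlorophenyl member's reaction energy shifts by -1.0 kcal/mol, the 2-chlorophenyl member's by -1.8 kcal/mol; with its sign, the difference is -0.4 kcal/mol before and -1.2 kcal/mol after the change, 0.8 kcal/mol apart.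

In this class, where 123 pairs of 113 reactions are counted, one reaction energy shifts by 1.0 kcal/mol and a pair's difference by 0.4 kcal/mol (median sizes); in eight pairs out of ten the difference changes by 0.6 kcal/mol at most; of 85 pairs with a lower member at M06-2X/def2-TZVP, that member is still the lower at ωB97M-V/def2-TZVP in 70, the other one in none, and the call is too close in 15; this pair was itself counted for the class.

On a further pair from this class, take the difference as it stands at M06-2X/def2-TZVP and use that value at ωB97M-V/def2-TZVP: eight pairs out of ten stay within 0.6 kcal/mol; in 70 of the 85 ranked pairs the lower member stays the same; a difference changes by 0.4 kcal/mol in the median, a reaction energy on its own shifts by 1.0 kcal/mol: at least twice as much; the 0.6 kcal/mol reflects how the differences scatter, not how accurate either level is.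

For this pair the rule is off by 0.8 kcal/mol, a miss outside the 0.6 kcal/mol that covers eight pairs in ten; no ranking can be given at M06-2X/def2-TZVP; at ωB97M-V/def2-TZVP the 2-chlorophenyl member is the lower.

How often such an estimate holds was counted on some computed cases of the class; for further cases it may hold less often.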